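`CCC[CH:9]1[CH2:7][O:5][CH2:3]1`

Let us take this ring apart together. Two bonds have to break: C9-C7 breaks, and O5-C3 breaks. Nothing new has to form between atoms that were strangers. What the drawn structures show in exchange is this: C9-C3 rises to a double bond, and C7-O5 rises to a double bond.

Look at the starting material, `CCC[CH:9]1[CH2:7][O:5][CH2:3]1`. You see a ring of four atoms as drawn, holding one oxygen and three carbons, and a propyl chain hanging on C9. Go round the ring: C9 is joined to C7, C7 to O5, O5 to C3, and C3 back to C9. The two bonds that break stand opposite each other in that ring. The two that remain lie between them. What comes out? The ring falls into two molecules: `CCC[CH:9]=[CH2:3]`, which keeps the propyl chain, and `[O:5]=[CH2:7]`. The propyl chain itself keeps every one of its bonds as drawn.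

So the reacting atoms are simply the four ring atoms. Now the open questions. How high is the climb? Where on the path does the transition state lie? And does the whole change run in one go, or with a pause on the way?

Before we read any number you need two conventions. On the bonds, by bond order is meant the Wiberg bond order in the IAO basis. On the energies, what follows is electronic energy at B3LYP-D3(BJ)/def2-SVP in the gas phase wherever nothing else is named, with each barrier counted from the minimum at the reactant end of the path.

Start the walk from the reactant end and keep your eye on the two opposite ring bonds, their lengths and their bond orders. In the computed path, at 28% of the stretch of the path in which the bonds change the electronic energy at B3LYP-D3(BJ)/def2-SVP in the gas phase is 47.3 kcal/mol above the minimum at the reactant end of the path, with C9-C7 at 1.75 Å (bond order 0.89), O5-C3 at 1.92 Å (0.79).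

What do you watch next? The same two bonds again, at the place where the energy stops climbing. Where is that place? The transition state lies at 56% of the stretch of the path in which the bonds change. There, at 56% of the stretch of the path in which the bonds change the electronic energy at B3LYP-D3(BJ)/def2-SVP in the gas phase is 68.5 kcal/mol above the minimum at the reactant end of the path, with C9-C7 at 1.94 Å (bond order 0.48), O5-C3 at 2.09 Å (0.36).

You can also ask each bond separately where it stands midway between its starting and its final bond order. For the carbon-carbon bond, C9-C7 reaches half of its change at 56% of the stretch of the path in which the bonds change. For the carbon-oxygen bond, O5-C3 reaches half of its change at 51% of that stretch.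

How does the calculation classify this saddle point? Judged by how far the bond changes have come, the transition state is central. And is there a pause on the way? The answer is that along the path the bonds change in one stage.

That leaves the height. From the top of the path you read a 68.5 kcal/mol barrier in electronic energy above the minimum at the reactant end of the path at B3LYP-D3(BJ)/def2-SVP in the gas phase. A second energy evaluation on the same geometries yields a 70.3 kcal/mol barrier in electronic energy above the minimum at the reactant end of the path at ωB97M-V/def2-TZVP//B3LYP-D3(BJ)/def2-SVP in the gas phase.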